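What is joined to what in this step, and which groups stand on the reacting atoms?

Start with the drawing: `[CH2:7]=[O+:5][O-:2].CC(=O)O[CH:4]=[C:1](C)C>>CC(=O)O[C@@H:4]1[CH2:7][O:5][O:2][C:1]1(C)C`.

As drawn, from left to right, this step is a 1,3-dipolar cycloaddition of a carbonyl oxide to an alkene.

On the left, the carbonyl oxide is a chain of three atoms. C7, a methylene end with two hydrogens, is double-bonded to O5, which carries a positive formal charge, and O5 is singly bonded to O2, which carries a negative one. The alkene has its double bond between C4 and C1. C4 bears one hydrogen and the acetoxy group, joined through its ester oxygen. C1 bears two methyl groups and no hydrogen.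

On the right stands one neutral molecule, a five-membered ring with two neighbouring oxygen atoms. Two bonds form: C7-C4 joins the methylene end to the carbon with the acetoxy group, and O2-C1 joins the negatively charged oxygen to the carbon with the methyl groups. No bond between two atoms is gone altogether. C7-O5 drops to a single bond, and C4-C1 drops to a single bond. The formal charges of O5 and O2 are absent on this side, and C4 is drawn as a stereocentre.

A reaction energy is the difference between the separate, relaxed molecules of the two sides; the energies are electronic, in the gas phase; the geometries come from B3LYP-D3(BJ)/def2-SVP and stay the same at both levels.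

At B3LYP-D3(BJ)/def2-SVP this step's reaction energy is -69.1 kcal/mol; at B3LYP-D3(BJ)/def2-TZVP it is -62.0 kcal/mol: the reaction energy shifts by +7.1 kcal/mol.

Over 241 counted steps of this class, the shift has a median of +7.1 kcal/mol, eight of ten from +6.5 kcal/mol to +8.1 kcal/mol; this step, one of those counted, lies inside that span.

With a further step of this class in hand, add 7.1 kcal/mol to the value at B3LYP-D3(BJ)/def2-SVP, and the result estimates its reaction energy at B3LYP-D3(BJ)/def2-TZVP, allowing 1.0 kcal/mol, as far as that span reaches from the median; it is the shift's spread that the margin measures: how near either level comes to the true value is another matter.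

Worked on this step, -69.1 kcal/mol plus 7.1 kcal/mol makes -62.0 kcal/mol: the value at B3LYP-D3(BJ)/def2-TZVP, to the tenth. This step's reaction energy is better taken from ωB97M-V/def2-TZVP, which on the same geometries gives -74.0 kcal/mol.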